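Which bonds change in this molecule, and how high is the climb on the way?

Let us start from the drawing: `CC[C@H:6]([CH2:8]C=O)[O:1][C:2](SC)=[S:3]>>CC/[CH:6]=[CH:8]\C=O.CS[C:2](=[O:1])[SH:3]`. On the left, C6 carries an ethyl group and O1, and it is joined by a single bond to C8. C8 carries H8 and an aldehyde group. O1 is joined to C2, and C2 carries S3 as a double-bonded sulfur, along with a second sulfur that bears a methyl group. On the right, C6 and C8 share a double bond next to the aldehyde group, the former H8 sits on S3, and O1 is double-bonded to C2.

So H8-S3 forms, while H8-C8 and C6-O1 break. C8-C6 rises to a double bond, O1-C2 rises to a double bond, and C2-S3 drops to a single bond. At the transition state the reacting atoms form a ring of six atoms: H8, C8, C6, O1, C2 and S3.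

The step drawn here, read from left to right, is a Chugaev elimination.

What could one say from these structures alone? A blind forecaster reasoned from them before any calculation. The aldehyde group on C8 should make H8 relatively acidic, and it should stabilise negative character developing on C8. The ethyl group on C6 should support positive character developing there as C6-O1 breaks. The forecaster concluded that both effects would lower the barrier. So H8-C8 should change before H8-S3. The forecaster pictured one event with a single transition state, and it expected the path to run in one stage. It also expected that transition state to be central.

Now for the calculation. Unless something else is named, an energy here is an electronic energy at B3LYP-D3(BJ)/def2-SVP in the gas phase and a barrier is counted from the minimum at the reactant end of the path. Also, bond orders are Wiberg bond orders in the IAO basis and charges are IAO charges.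

Take H8 and the C6-O1 bond on the climb: the point at 23% of the stretch of the path in which the bonds change has an electronic energy at B3LYP-D3(BJ)/def2-SVP in the gas phase of 18.9 kcal/mol above the minimum at the reactant end of the path, with 2.09 Å for H8-S3 (bond order 0.10), 1.12 Å for H8-C8 (0.80), 1.66 Å for C6-O1 (0.73).

Where does the transition state lie? The transition state lies at 59% of the stretch of the path in which the bonds change. The blind forecast that the transition state would be central holds: judged by how far the bond changes have come at the transition state, 51% on average (under 40% early, over 60% late), the transition state is central; the per cent of the stretch says where it lies on the way, which is another measure.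

How high is that saddle point? The calculation gives a barrier of 36.1 kcal/mol in electronic energy above the minimum at the reactant end of the path at ωB97M-V/def2-TZVP//B3LYP-D3(BJ)/def2-SVP in the gas phase. Beside it stands a barrier of 29.7 kcal/mol in electronic energy above the minimum at the reactant end of the path at B3LYP-D3(BJ)/def2-SVP in the gas phase. The blind forecast of 28.0 kcal/mol for the barrier in electronic energy above the minimum at the reactant end of the path at B3LYP-D3(BJ)/def2-SVP in the gas phase proved 1.7 kcal/mol too low, which counts as a hit.

Do the bonds at H8 and C6 change together or one after the other? C6-O1 has made half of its change by 49% of the stretch of the path in which the bonds change, H8-C8 has made half of its change by 61% of that stretch, and H8-S3 has made half of its change by 62% of that stretch. The blind forecast that H8-C8 would change before H8-S3 along the path stays open: the calculation does not settle it.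

On the shape of the path, the forecast that the path would run in one stage holds: along the path the bonds change in one stage.

Back to H8-S3, H8-C8 and C6-O1 once more, on the far side of the saddle point: the point at 97% of the stretch of the path in which the bonds change has an electronic energy at B3LYP-D3(BJ)/def2-SVP in the gas phase of 14.5 kcal/mol above the minimum at the reactant end of the path, with 1.36 Å for H8-S3 (bond order 0.91), 2.04 Å for H8-C8 (0.05), 2.35 Å for C6-O1 (0.05).

The path goes on beyond the point at 97% of that stretch: the energy there is still 12.2 kcal/mol above the minimum at the product end of the path. The step comes out with a 2.3 kcal/mol reaction energy in electronic energy between the minima at the two ends of the path at B3LYP-D3(BJ)/def2-SVP in the gas phase.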